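In `FC(F)(F)[C:6](=[CH2:3])[CH-:7][N+:2]#[C:8]c1cccc(Cl)c1>>FC(F)(F)[C:6]1=[CH:7][N:2]=[C:8](c2cccc(Cl)c2)[CH2:3]1`, the methylene end C3 is doubly bonded to C6, and C6 also carries the trifluoromethyl group. C6 is joined to C7, which bears one hydrogen and a formal negative charge. Next to C7 stands N2 with a formal positive charge, triple-bonded to C8, and C8 carries a phenyl ring with a chlorine on it.

What has to change? C8-C3 forms and joins the two ends of the chain. C7-C6 rises to a double bond and C6-C3 drops to a single bond. C8-N2 is drawn triple on the left and double on the right. The product holds a five-membered ring, and both substituents stand on atoms of that ring.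

The step drawn here, read from left to right, is a 1,5-electrocyclisation of a C-vinyl nitrile ylide.

How high is the pass between these two structures, and what does "the barrier" mean for it? One saddle point can be quoted as several numbers, all correct, and each has to say what it counts. The setting, unless another is named: electronic energy, ωB97M-V/def2-TZVP//B3LYP-D3(BJ)/def2-SVP, the gas phase, with a barrier measured from the reactant at its lowest located minimum. Here the ring closure has a 9.3 kcal/mol barrier at ωB97M-V/def2-TZVP//B3LYP-D3(BJ)/def2-SVP in the gas phase, in electronic energy, above the reactant at its lowest located minimum.

What becomes of that number when the geometries stay and the level of the energy changes? With the saddle point and the minima on both sides kept as optimised at B3LYP-D3(BJ)/def2-SVP, the barrier in electronic energy above the reactant at its lowest located minimum in the gas phase comes to 12.8 kcal/mol at B3LYP-D3(BJ)/def2-SVP, 12.6 kcal/mol at B3LYP/6-31G(d), 12.5 kcal/mol at M06-2X/6-31G(d) and 9.3 kcal/mol at ωB97M-V/def2-TZVP.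

How far does a change of level move the barrier against the level of the geometries themselves? For the first of two pairs, going from B3LYP-D3(BJ)/def2-SVP to B3LYP/6-31G(d)//B3LYP-D3(BJ)/def2-SVP, in electronic energy in the gas phase, moves the barrier, counted from the reactant at its lowest located minimum, by 0.2 kcal/mol: the two values count as about the same. For the second pair, going from B3LYP-D3(BJ)/def2-SVP to M06-2X/6-31G(d)//B3LYP-D3(BJ)/def2-SVP, in electronic energy in the gas phase, moves the barrier, counted from the reactant at its lowest located minimum, by 0.3 kcal/mol: the two values count as about the same.

Where does the step lead? The ring closure shows a -44.5 kcal/mol reaction energy at B3LYP-D3(BJ)/def2-SVP in the gas phase, in electronic energy, between the minima at the two ends of the path. The same closure shows a -52.4 kcal/mol reaction energy at ωB97M-V/def2-TZVP//B3LYP-D3(BJ)/def2-SVP in the gas phase, in electronic energy, between the minima at the two ends of the path.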